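The ring of atoms in which the bonds change belongs to this reaction: `C/[CH:8]=[CH:7]\N.N[CH:5]=O>>C[CH2:8][CH:7](N)[C:5](N)=O`. The steps of one class all share one pattern of changing bonds between the same elements; in this step a carbon-carbon bond forms, a carbon-hydrogen bond forms, a carbon-hydrogen bond breaks and a carbon-carbon double bond becomes a single bond; the members are steps that start from two molecules, taken from a public data set and computed anew. In the steps of one class the same bonds change and the same ones share an atom; the members have at most 10 non-hydrogen atoms. At the saddle point that ring has four atoms: C5, H5, C8 and C7. One molecule is a chain of three carbons with a double bond between C7 and C8. C7 carries an amino group and one hydrogen, and C8 carries a methyl group and one hydrogen. As drawn, the amino and methyl groups stand on the same side of that double bond. The other molecule is formamide, whose carbon C5 carries a doubly bonded oxygen, an amino group and the hydrogen H5. C5-H5 breaks, and its two atoms end up on the two carbons of the double bond. C7-C5 forms at the carbon with the amino group, and C8-H5 forms at the carbon with the methyl group. C7-C8 drops to a single bond. The product has a new chain of four carbons with the amide carbon C5 at its end. C7 now bears an amino group, one hydrogen and that amide carbon, and C8 now bears two hydrogens and the methyl group. In this class two molecules meet at the saddle point; level, geometries and harmonic frequencies: B3LYP-D3(BJ)/def2-SVP; ideal gases, 298.15 K, 1 atm each; barriers count from the separated molecules. To the electronic barrier are added the changes in zero-point energy and thermal enthalpy and the entropy term, which is minus the temperature times the change in entropy. In free energy the barrier of this step reads 83.5 kcal/mol, in electronic energy 70.5 kcal/mol: they differ by the correction, +13.0 kcal/mol. Taken alone the entropy term amounts to +14.2 kcal/mol; joining two freely moving molecules into one unit at the saddle point trades translation and rotation for vibration. Over 72 counted steps of the class: a median correction of +12.5 kcal/mol, +10.0 kcal/mol to +14.5 kcal/mol for four in five; this step's correction lies inside that range. An estimate for a further step of the class: its electronic barrier and 12.5 kcal/mol on top, give or take 2.5 kcal/mol; at least four counted steps in five bear that out. Here: 70.5 kcal/mol plus 12.5 kcal/mol makes 83.0 kcal/mol, against 83.5 kcal/mol computed: 0.5 kcal/mol apart, inside the margin.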